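Let us start where the forecaster started. It could see the two structures, the bonds that change, the level, the medium and what was asked. It could see no number of the calculation. We write the same step on the board: `CC(C)[C:4]#[N+:7][O-:2].c1csc([C:8]#[CH:6])c1>>CC(C)[c:4]1[n:7][o:2][c:8](-c2cccs2)[cH:6]1`.

The step drawn here, read from left to right, is a 1,3-dipolar cycloaddition of a nitrile oxide to an alkyne.

Partner A is `CC(C)[C:4]#[N+:7][O-:2]`, which bears O2, C4 and N7, and partner B is `[CH:6]#[C:8]c1cccs1`, which bears C6 and C8. Reading the drawing, we see that C4 carries the isopropyl group and is joined to N7, and N7 is joined to O2. In the other molecule, C6 is the terminal carbon of the triple bond, and C8 carries the thienyl ring. Two bonds must form, C4-C6 and O2-C8. They close a ring of five atoms: O2, N7, C4, C6 and C8.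

Now we follow the forecaster's thinking, one step at a time. The forecaster reasoned that C6 should be the more nucleophilic end of the alkyne. It reasoned that C4 should be the electrophilic end of the dipole. The forecaster expected that pair to bond first and most tightly. The forecaster thought the thienyl ring on C8 would delay the approach of the oxygen. It expected C4-C6 to be fairly advanced at the transition state. It expected O2-C8 to be still quite long there. The forecaster guessed one length for each of these two bonds.

Next came the position of the saddle point. The forecaster expected a strongly exothermic step from the building of the new ring. The forecaster concluded that the transition state should come early.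

Last came the height. The forecaster expected the isopropyl group to push the barrier up. It expected the conjugating thienyl ring to offset that push. The forecaster guessed a single figure for the barrier in electronic energy above the separated molecules.

With that on the board, we go to the optimised saddle point and take the new carbon-carbon contact. The structure has C4-C6 at 2.18 Å at the transition state, and the forecast of 2.20 Å for C4-C6 proved 0.02 Å too long, which counts as a hit. Across the forming ring, the calculation places O2-C8 at 2.49 Å. The forecast of 2.55 Å for O2-C8 proved 0.06 Å too long, which counts as a hit. For scale, we write beside these C4-C6 at 1.43 Å at the product end of the path and O2-C8 at 1.35 Å.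

Lengths alone leave open how far the electrons have moved, so we need a second measure. By bond order is meant the Wiberg bond order in the IAO basis, by charge the IAO charge, at B3LYP-D3(BJ)/def2-SVP. The two new contacts carry a C4-C6 bond order of 0.27 at the transition state and an O2-C8 bond order of 0.16. The three bonds already in place among these atoms stand at an N7-O2 bond order of 1.42, a C4-N7 bond order of 2.13 and a C6-C8 bond order of 2.52. Beside these numbers we note a synchronicity of 0.78 at the transition state. How far along the path does that put us? C4-C6 stands at 22% of its change in bond order at the transition state, and O2-C8 stands at 14% of its change in bond order. The two forming bonds have made 18% of their change in bond order on average. The blind forecast that the transition state would be early holds: the saddle point is early. Along the path the bonds change in one stage.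

Now we need energies, so we fix the convention on the board. Here the level is ωB97M-V/def2-TZVP//B3LYP-D3(BJ)/def2-SVP in the gas phase, energies are told in electronic energy and a barrier is measured from the separated molecules, save where something else is named.

We begin with the frontier orbitals of the separate partners. Partner A has the HOMO of partner A at -6.8 eV at B3LYP-D3(BJ)/def2-SVP and the LUMO of partner A at 0.6 eV at B3LYP-D3(BJ)/def2-SVP. Partner B has the HOMO of partner B at -6.3 eV at B3LYP-D3(BJ)/def2-SVP and the LUMO of partner B at -1.3 eV at B3LYP-D3(BJ)/def2-SVP. Crossing between the two molecules, we find that the gap from the HOMO of partner B to the LUMO of partner A at B3LYP-D3(BJ)/def2-SVP, 6.9 eV, is larger than the gap from the HOMO of partner A to the LUMO of partner B at B3LYP-D3(BJ)/def2-SVP, 5.5 eV.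

What separates the two ends of the step? Between them lies a reaction energy that comes to -85.0 kcal/mol between the separate, relaxed molecules of the two sides, in electronic energy at ωB97M-V/def2-TZVP//B3LYP-D3(BJ)/def2-SVP in the gas phase.

What does the climb cost when we split it into the bending of each partner and their contact? The 14.4 kcal/mol of electronic energy to distort partner A, the 6.3 kcal/mol of electronic energy to distort partner B and the electronic interaction energy of -11.1 kcal/mol between them add up to the barrier of 9.6 kcal/mol in electronic energy above the separated molecules at B3LYP-D3(BJ)/def2-SVP in the gas phase.

We close the board with the climb itself, where the calculation arrives at a barrier that comes to 14.6 kcal/mol above the separated molecules, in electronic energy at ωB97M-V/def2-TZVP//B3LYP-D3(BJ)/def2-SVP in the gas phase. The blind forecast of 12.0 kcal/mol for the barrier in electronic energy above the separated molecules at ωB97M-V/def2-TZVP//B3LYP-D3(BJ)/def2-SVP in the gas phase proved 2.6 kcal/mol too low.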